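The bonds that have to be made and broken stand in `[cH:3]1[cH:11][n:7][n:5][cH:8][n:10]1.COC(=O)O[CH:1]=[CH2:6]>>COC(=O)O[C@@H:1]1[C@H:11]2[CH:3]=[N:10][C@H:8]([N:5]=[N:7]2)[CH2:6]1`. The step drawn here, read from left to right, is a Diels-Alder reaction of an azine with an alkene. Two bonds form, C11-C1 and C8-C6. No pair of atoms loses its link outright: C1-C6 drops to a single bond, and the other changes all lie in the ring. On the left stands a triazine, a six-membered ring of three carbons and three nitrogens, each carbon carrying one hydrogen. Its partner is vinyl methyl carbonate, an alkene with a methyl carbonate group on one end. That group stands on C1 through an oxygen, and C1 also carries one hydrogen; C6 is the methylene end. In the ring, C11 lies between C3 and N7, and C8 lies between N5 and N10, so C11 and C8 are opposite each other. N7-N5 rises to a double bond, and C3-N10 rises to a double bond. C11-N7, N5-C8, C3-C11 and C8-N10 each drop to a single bond. The product is a bicyclic molecule. C11 and C8 are its bridgeheads, each with one hydrogen, joined by three bridges of two atoms: C3 and N10, N7 and N5, C1 and C6. The carbonate oxygen is on C1, beside C11, and the methylene C6 is beside C8. The comparison is of electronic energies in the gas phase; the geometries come from B3LYP-D3(BJ)/def2-SVP and stay the same at both levels; a reaction energy is the difference between the separate, relaxed molecules of the two sides. This step's reaction energy reads -16.6 kcal/mol at M06-2X/def2-TZVP and -19.4 kcal/mol at ωB97M-V/def2-TZVP; the shift is -2.8 kcal/mol. In this class, with 586 steps counted, the shift has its median at -3.1 kcal/mol; -3.7 kcal/mol to -2.6 kcal/mol holds eight of ten; among those counted, this step lies inside that span. For a further step of this class, the estimate of the reaction energy at ωB97M-V/def2-TZVP is the value at M06-2X/def2-TZVP less 3.1 kcal/mol, with a margin of 0.6 kcal/mol, as far as that span reaches from the median; what the margin covers is the shift's spread among the counted steps, not the error of either level. On this step: -16.6 kcal/mol less 3.1 kcal/mol gives -19.7 kcal/mol; the value computed at ωB97M-V/def2-TZVP is -19.4 kcal/mol; the difference, 0.3 kcal/mol, is inside the margin.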